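The forecaster could see the drawing of the step and the list of bonds that change, and it could see no number from the calculation. The step as drawn is `C1(=O)C(C2=CS(=O)(c3cc(ccc3N2[C:4](=[O:1])[O:3][C:8]([CH3:5])(C)C)NS(=O)(=O)C)=O)=C(O)[C@@H](N1Cc1ccc(F)cc1)C(C)(C)C>>[CH2:5]=[C:8](C)C.O=S1(=O)c2cc(NS(C)(=O)=O)ccc2N(C(=C1)C1C(=O)N([C@H](C=1O)C(C)(C)C)Cc1ccc(cc1)F)[C:4](=[O:3])[OH:1]`. In kind, the step is a loss of isobutene from a tert-butyl carbamate. In the reactant C8 is the central carbon of the tert-butyl group and is bonded to O3. C5 is one of its methyl carbons and bears H5. C4 is the carbamate carbon, double-bonded to O1, single-bonded to O3 and attached to the ring nitrogen. In the products the former H5 sits on O1, while C8 and C5 belong to isobutene. O1-H5 forms, C8-O3 breaks and C5-H5 breaks. C4-O1 becomes single, O3-C4 becomes a double bond and C8-C5 turns into a double bond.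

The forecaster reasoned that O1 would act as an internal base toward H5. It reasoned that C8 should bear positive charge very well. The transition state should be strongly polarised, like a tert-butyl cation paired with a carbamate anion. C8-O3 should be strongly stretched there, while C5-H5 should be only moderately lengthened. The forecaster reasoned that the basic carbonyl oxygen would be pulling on an acidic methyl hydrogen next to the cation-like carbon.

For the barrier, the forecaster judged that the ring groups on the nitrogen would pull its lone pair away from the carbonyl. That should make the carbamate a better leaving group and should make O1 slightly less basic. The forecaster concluded that the leaving-group gain would outweigh that loss and bring the barrier somewhat below that of a simple alkyl carbamate. It reasoned from the high temperatures that simple tert-butyl esters and carbamates would need in the gas phase. The remote lactam and enol portion should have little influence.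

Behind both geometries and energies stands OrbMol v2, which is a neural network potential. The potential approximates ωB97M-V with def2-TZVPD. Each electronic energy carries a correction from a small network taught on similar steps at the potential's target DFT level. Energies are gas-phase electronic energy, measured from the minimum at the start of the path. The step needs a barrier that comes to 38.4 kcal/mol. The blind forecast of 36.0 kcal/mol for the barrier proved 2.4 kcal/mol too low. The balance between the two sides is a reaction energy of 12.4 kcal/mol from start to end of the path, the products staying together as one complex. The path was traced from one initial conformer.

On to the bonds. Wiberg bond orders were computed with GFN2-xTB. Start with the bond that frees the tert-butyl carbon. The calculation returns C8-O3 at 1.47 Å at the reactant end of the path and a C8-O3 distance of 2.33 Å at the saddle point. The forecast of 2.30 Å for C8-O3 ended up 0.03 Å too short. The carbonyl carbon and its two oxygens show C4-O1 with a bond order of 1.36 and O3-C4 with a bond order of 1.51, next to C8-O3 with a bond order of 0.13. On the isobutene side the computed structure has C8-C5 with a bond order of 1.38. At the acid oxygen the optimised structures carry an O1-H5 distance of 1.44 Å at the saddle and an O1-H5 distance of 0.98 Å at the product end of the path. The bond order for that pair of atoms is O1-H5 with a bond order of 0.26 in the transition structure. That leaves the hydrogen's other bond, with C5-H5 with a bond order of 0.55. In distances, the computed structures have a C5-H5 separation of 1.09 Å at the start of the path and a C5-H5 distance of 1.24 Å at the transition state. The guess of 1.27 Å for C5-H5 came out 0.03 Å too long. Zero-point energy is left out of the electronic energies, while a hydrogen moves in this step.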